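`COC(=O)[C:1]1=[C:4](c2ccccc2)[CH2:6][C:3](=[O:2])[CH2:7]1>>COC(=O)[C:1]([C:4](c1ccccc1)=[CH2:6])=[CH2:7].[C-:3]#[O+:2]`

`FC(F)(F)[C:1]1=[C:4](c2ccccc2)[CH2:6][C:3](=[O:2])[CH2:7]1>>[O+:2]#[C-:3].FC(F)(F)[C:1]([C:4](c1ccccc1)=[CH2:6])=[CH2:7]`

Each of the two reactions drawn here, read from left to right, is a cheletropic loss of carbon monoxide from a cyclic ketone to a diene.

The methoxycarbonyl member carries a methoxycarbonyl group on C1, the trifluoromethyl member carries a trifluoromethyl group on C1, and that is the single change between the two structures. Each reactant is a five-membered ring ketone. In both members, the ketone carbon C3 holds O2 and is joined to two methylene carbons, C6 and C7. C6 is bonded to C4, C7 is bonded to C1, and C1 and C4 share the ring's carbon-carbon double bond. C4 also bears a phenyl ring, the same in both members. The reaction as drawn breaks two bonds, C6-C3 and C7-C3, and those two cuts take C3 and O2 out of the ring; no new bond joins atoms that were apart. The remaining skeleton reorganises: C6-C4 rises to a double bond, C1-C7 rises to a double bond, and C4-C1 drops to a single bond, while C3-O2 rises to a triple bond. The changed group stands on C1. This atom belongs to neither broken bond, and it is next to C7, which loses its bond to C3. Each member gives two products: carbon monoxide, built from C3 and O2, and an open-chain diene with methylene ends C6 and C7, the phenyl ring on C4 and the changed group on C1.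

For either member a barrier is the height above the reactant at its lowest located minimum; every barrier below is computed at B3LYP-D3(BJ)/def2-SVP in the gas phase; the geometries come from B3LYP-D3(BJ)/def2-SVP for both kinds of energy, the harmonic frequencies from the same level; at 1.0 kcal/mol or less a gap counts as too close to call; a zero-point-corrected energy holds the electronic energy and the zero-point energy of the harmonic vibrations.

The barriers in electronic energy are 54.4 kcal/mol for the methoxycarbonyl member and 55.6 kcal/mol for the trifluoromethyl member, a gap of 1.2 kcal/mol with the methoxycarbonyl member as the lower.

In the zero-point-corrected energy one finds a barrier of 52.0 kcal/mol for the methoxycarbonyl member and of 53.2 kcal/mol for the trifluoromethyl member; the gap is 1.2 kcal/mol, and the lower barrier is the methoxycarbonyl member's.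

From electronic energy to the zero-point-corrected energy the methoxycarbonyl member's barrier moves by -2.4 kcal/mol and the trifluoromethyl member's by -2.4 kcal/mol: taken as the trifluoromethyl member's barrier less the methoxycarbonyl member's, the gap is +1.2 kcal/mol before the change and after, the same to the tenth.

With 320 pairs of 264 reactions of this class counted, the sizes of the moves have these medians: 2.6 kcal/mol for a barrier, 0.1 kcal/mol for a gap; for eight of ten gaps the move is 0.2 kcal/mol or less; where the gap is called in electronic energy, in 131 pairs, the order holds in the zero-point-corrected energy in 125, turns in none and is too close to call in 6; this pair is one of those counted.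

As for a further pair of this class, take the gap in electronic energy as the estimate of the gap in the zero-point-corrected energy, usually to within 0.2 kcal/mol; against a gap's 0.1 kcal/mol, a barrier's own median move is 2.6 kcal/mol: twice as much or more; how true the harmonic treatment is lies outside these numbers.

With 0.0 kcal/mol, the move of this pair's gap lies within the allowance of 0.2 kcal/mol; the methoxycarbonyl member has the lower barrier in electronic energy and in the zero-point-corrected energy alike: the order holds.

How often such an estimate holds was counted on some computed cases of the class; for further cases it may hold less often.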